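`FC(F)[C:8]#[N+:4][S-:5].O=S(=O)(c1ccc(Cl)cc1)[C:6]#[N:9]`

The bonds that have to be made are C8-N9 and S5-C6, in the reaction `FC(F)[C:8]#[N+:4][S-:5].O=S(=O)(c1ccc(Cl)cc1)[C:6]#[N:9]>>O=S(=O)(c1ccc(Cl)cc1)[c:6]1[s:5][n:4][c:8](C(F)F)[n:9]1`. The step drawn here, read from left to right, is a 1,3-dipolar cycloaddition of a nitrile sulfide to a nitrile. The bond orders are of Wiberg's kind, in the IAO basis.

As drawn, the left-hand partner holds a chain of three atoms, C8, N4 and S5, with a triple bond C8-N4, a formal positive charge on N4 and a formal negative charge on S5. C8 carries the difluoromethyl group at its other side, and S5 is terminal, bonded to N4 alone. The right-hand partner holds the triple bond N9-C6. N9 is terminal there, and C6 has as its other neighbour the sulfur of the sulfonyl group, which bears a chlorinated phenyl ring. Each new link joins an end of the one unit to an end of the other: C8 meets N9, and S5 meets C6. N4 stays bonded to C8 and to S5, N9 stays bonded to C6, and no atom leaves either molecule. C8-N4 and N9-C6 are drawn as triple bonds on the left and as ring bonds on the right. The product is a five-membered ring of one sulfur, two nitrogens and two carbons, with the sulfonyl group on one ring carbon and the difluoromethyl group on the other.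

Energies enter from here on. The level is B3LYP-D3(BJ)/def2-SVP in the gas phase and the energies are given in electronic energy, unless something else is named; a barrier is counted from the complex of the two partners. The path runs in one stage.

The pairs of atoms to look at along the path are C8 with N9 and S5 with C6. At 2% of the stretch of the path in which the bonds change the electronic energy at B3LYP-D3(BJ)/def2-SVP in the gas phase is 2.7 kcal/mol above the complex of the two partners, with C8-N9 at 2.65 Å (bond order 0.05), S5-C6 at 2.75 Å (0.12).

Where does the transition state lie? The transition state lies at 30% of the stretch of the path in which the bonds change. How high is the barrier? The calculation gives a barrier in electronic energy above the complex of the two partners at B3LYP-D3(BJ)/def2-SVP in the gas phase that comes to 4.5 kcal/mol. Beside it stands a barrier in electronic energy above the complex of the two partners at ωB97M-V/def2-TZVP//B3LYP-D3(BJ)/def2-SVP in the gas phase that comes to 6.2 kcal/mol. How far have the two forming bonds come at the transition state? The two forming bonds have made 17% of their change in bond order at the transition state, on average: by that measure (under 40% early, over 60% late) it is early; where it lies on the way, in per cent of the stretch, is another measure.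

The same four atoms, C8, N9, S5 and C6, are the ones to look at next. At 50% of the stretch of the path in which the bonds change the electronic energy at B3LYP-D3(BJ)/def2-SVP in the gas phase is 0.6 kcal/mol above the complex of the two partners, with C8-N9 at 2.03 Å (bond order 0.43), S5-C6 at 2.30 Å (0.49).

The point at 50% of that stretch is not the path's end: its energy stands 57.5 kcal/mol above the minimum at the product end of the path. For the step as a whole there is a -56.9 kcal/mol reaction energy in electronic energy between the minima at the two ends of the path at B3LYP-D3(BJ)/def2-SVP in the gas phase.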